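Study notes on one change at an aldehyde. Structures before anything else. The diene is common to both members: `Br[C:6]([CH:9]=[CH2:7])=[CH2:3]`. Bromine sits on C6, an inner diene carbon; the two methylene ends are C3 and C7, with C9 between C7 and C6. The aldehyde of the 1,3-dioxolan-2-yl member is `C1COC([CH:2]=[O:8])O1`. C2 is its carbonyl carbon, O8 its carbonyl oxygen, and the group on C2 is a five-membered ring whose attached carbon carries two ring oxygens. The aldehyde of the acetoxymethyl member is `CC(=O)OC[CH:2]=[O:8]`. It has the same carbonyl, but here C2 bears a methylene group, and that methylene carries the ester oxygen.

The whole reaction, drawn for the 1,3-dioxolan-2-yl member: `Br[C:6]([CH:9]=[CH2:7])=[CH2:3].C1COC([CH:2]=[O:8])O1>>Br[C:6]1=[CH:9][CH2:7][C@@H:2](C2OCCO2)[O:8][CH2:3]1`. Two bonds form, C7-C2 and C3-O8, so a six-membered ring closes with O8 in it. C9-C6 rises to a double bond, while C7-C9, C6-C3 and C2-O8 each drop to a single bond. The bromine stays on C6. The one change sits directly on C2, an atom that gains a bond.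

From the structures one would expect the electrophilicity of the carbonyl to govern the barrier. The forecaster reasoned that two oxygens on the carbon one bond removed from C2 would pull density out of the carbonyl strongly. It argued that the single ester oxygen of the acetoxymethyl group would withdraw less at C2. The forecaster concluded that the 1,3-dioxolan-2-yl member would have the lower barrier, and it also guessed the size of the gap.

The setting, unless another is named: electronic energy, ωB97M-V/def2-TZVP//B3LYP-D3(BJ)/def2-SVP, the gas phase, with a barrier measured from the separated molecules. Each member's transition state is the exo one; the endo paths are not compared here. As for the ordering, the blind forecast that the 1,3-dioxolan-2-yl member would have the lower barrier holds: the barrier in electronic energy above the separated molecules at ωB97M-V/def2-TZVP//B3LYP-D3(BJ)/def2-SVP in the gas phase for the 1,3-dioxolan-2-yl member, 20.9 kcal/mol, is lower than that for the acetoxymethyl member, 26.1 kcal/mol. For the spacing between the two, the barrier in electronic energy above the separated molecules at ωB97M-V/def2-TZVP//B3LYP-D3(BJ)/def2-SVP in the gas phase of the 1,3-dioxolan-2-yl member lies 5.2 kcal/mol below that of the acetoxymethyl member. The blind forecast of 1.5 kcal/mol for the gap by which the 1,3-dioxolan-2-yl member would lie below the other, both barriers taken in electronic energy above the separated molecules at ωB97M-V/def2-TZVP//B3LYP-D3(BJ)/def2-SVP in the gas phase, came out 3.7 kcal/mol too small.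

Now the transition states. The group stands on C2. The next bond to ask about is C7-C2, then C3-O8. Bond orders are Wiberg bond orders in the IAO basis, at B3LYP-D3(BJ)/def2-SVP. The two members are about the same in the C7-C2 distance, the C3-O8 distance, the share of its change in bond order that C7-C2 has made and the share of its change in bond order that C3-O8 has made, all at the transition state. On position along the path, the transition state is central in both members.

At the product end, the reaction energy in electronic energy between the separate, relaxed molecules of the two sides at ωB97M-V/def2-TZVP//B3LYP-D3(BJ)/def2-SVP in the gas phase for the 1,3-dioxolan-2-yl member, -33.4 kcal/mol, is lower than that for the acetoxymethyl member, -28.9 kcal/mol. One more look at the two barriers, this time from the calculation that supplied the geometries: the barrier in electronic energy above the separated molecules at B3LYP-D3(BJ)/def2-SVP in the gas phase for the 1,3-dioxolan-2-yl member, 14.4 kcal/mol, is lower than that for the acetoxymethyl member, 19.0 kcal/mol.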